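The reacting atoms of `FC(F)(F)c1cccc(/[CH:1]=[CH:9]\[CH2:2][O:7][C:4](C(F)(F)F)=[NH:6])c1>>FC(F)(F)c1cccc([C@H:1]([NH:6][C:4](C(F)(F)F)=[O:7])[CH:9]=[CH2:2])c1` carry a trifluoromethyl group on C4 and an aryl ring on C1, and that ring holds a second trifluoromethyl group meta to the chain. As drawn, from left to right, this step is a [3,3]-sigmatropic rearrangement of an allylic imidate to an amide (the Overman type).

What is the molecule on the left? It is the imidate: C4 bears the trifluoromethyl group, a double bond to N6 and a single bond to O7, and N6 carries one hydrogen. O7 is joined to the methylene carbon C2, and C2 to C9. The C9-C1 bond is a double bond, and C1 holds the aryl ring and one hydrogen. The aryl ring and C2 stand cis across that double bond, and the molecule has no stereocentre as drawn.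

What is the molecule on the right? It is an amide of the same composition, an isomer of the imidate. C4 is now the carbonyl carbon, with O7 as its oxygen and the trifluoromethyl group as its carbon substituent. N6 is the amide nitrogen and carries one hydrogen. C1 is a saturated carbon and a stereocentre as drawn: it bears N6, the aryl ring, one hydrogen and a vinyl group, in which C2 is the methylene end.

Which bonds are new, and which are gone? The new bond is N6-C1, and O7-C2 breaks. C4-O7 rises to a double bond, while N6-C4 drops to a single bond. C2-C9 rises to a double bond, while C9-C1 drops to a single bond.

The comparison is of electronic energies in the gas phase; by reaction energy is meant the difference between the reactant and the product, each at its lowest located minimum; only the level of the energy changes: the geometries are those of B3LYP-D3(BJ)/def2-SVP. This step's reaction energy is -14.6 kcal/mol at B3LYP-D3(BJ)/def2-SVP and -14.8 kcal/mol at ωB97M-V/def2-TZVP; the shift is -0.2 kcal/mol. Within the class, over 279 counted steps, the shift has its median at +2.6 kcal/mol; +0.6 kcal/mol to +4.7 kcal/mol holds eight of ten; this step, one of those counted, lies under that span. For a further step of this class, the estimate of the reaction energy at ωB97M-V/def2-TZVP is the value at B3LYP-D3(BJ)/def2-SVP plus 2.6 kcal/mol, with a margin of 2.1 kcal/mol, that span's farthest reach from its median; it is the shift's spread that the margin measures: how near either level comes to the true value is another matter. On this step: -14.6 kcal/mol plus 2.6 kcal/mol gives -12.0 kcal/mol, against -14.8 kcal/mol at ωB97M-V/def2-TZVP; the difference, 2.8 kcal/mol, is outside the margin.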